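How do I read this step from its structures, and what margin do I keep when a further step of its kind comes along?

Look at what sits at the reacting atoms in `CC(=O)c1cc[n:4]cc1.FC(F)(F)[C:7](=[O:3])[O:5][OH:1]>>CC(=O)c1cc[n+:4]([O-:1])cc1.FC(F)(F)[C:7]([OH:3])=[O:5]`. As drawn, from left to right, this step is an oxidation of a pyridine at nitrogen to its N-oxide by a peracid.

The molecule on the left is a six-membered ring of one nitrogen and five carbons, and an acetyl group stands on the ring carbon opposite that nitrogen. This nitrogen is N4: its two neighbours are ring carbons, it carries no hydrogen of its own, and it has no formal charge. The other molecule on the left is the peracid. Its carbon C7 bears a trifluoromethyl group, a double bond to O3 and a single bond to O5. From O5 the chain runs on to O1, and H1 stands at its end on O1.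

On the right, the ring has O1 on N4, with a formal positive charge on N4 and a formal negative charge on O1. The other product is trifluoroacetic acid, in which O3 bears the former H1 and O5 is the carbonyl oxygen on C7.

Between the two sides, O1 passes from O5 to N4: O1-O5 breaks and N4-O1 forms. H1 passes from O1 to O3: O1-H1 breaks and H1-O3 forms. N4 is the one atom of the pyridine that gains a new bond, and O1, O3 and O5 all come from the peracid. At C7, O5-C7 rises to a double bond and C7-O3 drops to a single bond.

By reaction energy is meant the difference between the separate, relaxed molecules of the two sides; the geometries come from B3LYP-D3(BJ)/def2-SVP and stay the same at both levels; the comparison is of electronic energies in the gas phase. From B3LYP-D3(BJ)/def2-SVP to ωB97M-V/def2-TZVP this step's reaction energy goes from -31.9 kcal/mol to -26.6 kcal/mol: the reaction energy shifts by +5.3 kcal/mol. Among the 58 steps counted for this class, the same change of level shifts the reaction energy by +4.1 kcal/mol in the median, by +3.8 kcal/mol to +5.0 kcal/mol in eight of ten; among those counted, this step lies over that span. With a further step of this class in hand, its reaction energy at B3LYP-D3(BJ)/def2-SVP plus 4.1 kcal/mol stands for the one at ωB97M-V/def2-TZVP, with a margin of 0.9 kcal/mol, that span's farthest reach from its median; what the margin covers is the shift's spread among the counted steps, not the error of either level. Worked on this step, -31.9 kcal/mol plus 4.1 kcal/mol makes -27.8 kcal/mol; at ωB97M-V/def2-TZVP the calculation gives -26.6 kcal/mol, a gap of 1.2 kcal/mol, outside the margin; taken over unchanged, the value at B3LYP-D3(BJ)/def2-SVP would lie 5.3 kcal/mol from the one at ωB97M-V/def2-TZVP.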